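What actually changes in each of these two reactions, bond by bond? The first reaction as drawn is `C/C=C(/C)N[CH:4]=[O:11].[H][H]>>C/C=C(/C)N[CH2:4][OH:11]`, and the second reaction as drawn is `CC(C)=[CH:1][NH:6]C.O=[C:12]=[O:7]>>CC(C)=[CH:1][O:7][C:12](=O)[NH:6]C`. A careful reader trusts neither arrow yet and goes through both drawings atom by atom.

Start with the first reaction. The formamide going in is `C/C=C(/C)N[CH:4]=[O:11]`. Its carbonyl carbon C4 carries one hydrogen and a double bond to O11, and it is tied to a nitrogen. The nitrogen bears a hydrogen of its own and an alkene carbon, and the alkene carries a methyl group at each end. Dihydrogen comes in as `[H][H]`, with Ha and Hb joined to each other and to nothing else.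

Now check the hydrogens one at a time. Ha-Hb breaks. C4-Hb forms, and O11-Ha forms, so the two hydrogens part company and end on different atoms of the carbonyl group. C4-O11 drops to a single bond. The product is `C/C=C(/C)N[CH2:4][OH:11]`. There, C4 is a methylene carbon standing between the nitrogen and O11, and O11 is the oxygen of a hydroxyl group carrying Ha. The carbonyl group has gone, and the hydroxyl group is new. Does anything else in the drawing move? The alkene, its methyl groups and the hydrogen on the nitrogen stand in the product as they stood in the formamide. In the calculation, C4, Hb, Ha and O11 form a ring of four atoms at the transition state.

All barriers here stand at ωB97M-V/def2-TZVP on geometries from B3LYP-D3(BJ)/def2-SVP in the gas phase; each barrier is counted from the separated molecules. Temperature 298.15 K; zero-point and thermal terms from a frequency calculation at B3LYP-D3(BJ)/def2-SVP. The first reaction's barrier in kcal/mol: electronic energy 66.2; with zero-point energy 67.9; enthalpy 66.2; free energy (harmonic, 1 atm) 74.9; free energy (low modes after Grimme, 1 M) 73.0.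

Turn now to the second reaction, whose atoms carry labels of their own. The enamine going in is `CC(C)=[CH:1][NH:6]C`. N6 carries a methyl group and a hydrogen, and it is bound to the alkene carbon C1, whose double-bonded neighbour bears two methyl groups. Carbon dioxide comes in as `O=[C:12]=[O:7]`, with C12 in the middle and O7 as the oxygen that reacts.

The drawing deserves the same recount. C12-N6 forms. C1-O7 forms. N6-C1 breaks, and C12-O7 drops to a single bond. The alkene unit has thus moved from nitrogen to oxygen: C1 starts on N6 and ends on O7. The product is `CC(C)=[CH:1][O:7][C:12](=O)[NH:6]C`, a carbamate. C12 is now bound to N6, to O7 and to an oxygen that keeps its double bond, while N6 holds on to its methyl group and its hydrogen. The new link between the alkene carbon and oxygen was absent at the start, and so was the link between nitrogen and the carbon of carbon dioxide. In the calculation, C1, N6, C12 and O7 form a ring of four atoms at the transition state.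

The barrier of the second reaction, kind by kind, in kcal/mol: 64.1 (electronic energy), 64.6 (with zero-point energy), 63.8 (enthalpy), 75.2 (free energy, harmonic, 1 atm), 73.5 (free energy, low modes after Grimme, 1 M). From 1 atm to 1 M both free-energy barriers fall by 1.9 kcal/mol at 298.15 K (RT ln 24.46): in each reaction two molecules become one saddle point. The low modes' treatment after Grimme moves the first reaction's barrier by 0.0 and the second's by +0.2 kcal/mol in the last step, apart from the standard state.

Lay the two drawings next to each other and the shared features can be counted. In each reaction two bonds form and one breaks, and a carbon-oxygen double bond of a molecule going in ends as a single bond. Each reaction also has an alkene and a nitrogen bearing one hydrogen. The contrasts are just as plain to read. In the first reaction the alkene stays apart from the reacting atoms, attached to the nitrogen from start to end. In the second reaction an alkene carbon is itself a reacting atom, and it changes its partner from nitrogen to oxygen. The first reaction's product carries a hydroxyl group, and the second reaction's product carries a carbonyl group flanked by nitrogen and oxygen. Last comes the place of the bonds to hydrogen: in the first reaction the hydrogens of dihydrogen are reacting atoms themselves, and in the second reaction the hydrogens on the nitrogen and on the alkene carbon stay where they are drawn.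

in the first reaction a hydrogen is among the atoms whose bonds form or break, in the second reaction none is; both start from two molecules and end as one; the two are paired because their electronic barriers lie within 5.0 kcal/mol, their heavy atoms within three, they share no molecule and are not of one class. The first reaction's barrier is the higher by 2.1 kcal/mol in electronic energy; in free energy (low modes after Grimme, 1 M) no more than 1.0 kcal/mol lies between the two. Zero-point energy changes the first reaction's barrier less the second's by +1.2, the step to enthalpy by -0.9, the step to free energy by -2.7 and the last step by -0.2 kcal/mol: -2.6 kcal/mol in all, from +2.1 kcal/mol in electronic energy to -0.5 kcal/mol in free energy (low modes after Grimme, 1 M); a plus raises the first reaction's barrier against the second's. No other step moves the gap as far as the step to free energy does; among pairs of this kind (a hydrogen at the changing bonds in one reaction alone; both from two molecules to one) chosen as this one is, computed alike, in which one step leads at all, it is that step in 42 of every 100; the step to free energy and zero-point energy pull against each other. From enthalpy to free energy (harmonic, 1 atm) the second reaction's barrier shifts by +11.4 and the first reaction's by +8.7 kcal/mol; 2.7 kcal/mol lies between the two steps, and the higher one is the second reaction's. Of the first reaction's step of +8.7 kcal/mol from enthalpy to free energy (harmonic, 1 atm), translation gives +8.3, rotation +0.9, the vibrations -0.5 kcal/mol. The second reaction: translation +10.7, rotation +3.3, vibrations -2.6 kcal/mol: together the step of +11.4 kcal/mol from enthalpy to free energy (harmonic, 1 atm). The gap between the two steps comes from the motion of whole molecules (translation and rotation), 4.8 kcal/mol; 2.1 kcal/mol of it is taken back by the vibrations; in 82 of 100 pairs of this kind in which this step leads the larger of the two differences comes from the motion of whole molecules. In this pair the two zero-point steps stand the other way round; in 67 of 100 pairs of this kind the zero-point step is the lower where a hydrogen is among the atoms whose bonds form or break; this share is counted over all pairs of the kind, and asks only which zero-point step is the lower.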